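`COC(=O)[C:3]1=[C:6](c2ccc(Cl)cc2)[C@H:1]2O[C@@H:9]1[CH:4]=[CH:8]2`

A methyl ester group sits on C3 and a para-chlorophenyl group on C6, and these two carbons form the substituted alkene of the bicycle on the left of `COC(=O)[C:3]1=[C:6](c2ccc(Cl)cc2)[C@H:1]2O[C@@H:9]1[CH:4]=[CH:8]2>>COC(=O)[C:3]#[C:6]c1ccc(Cl)cc1.o1[cH:1][cH:8][cH:4][cH:9]1`. As drawn, from left to right, this step is a retro-Diels-Alder loss of an alkyne from a 7-oxanorbornadiene to a furan. The reactant's bicycle has seven ring atoms in all, six carbons and one oxygen, arranged as three bridges between two bridgehead carbons. The bridgeheads are C1 and C9, each bearing one hydrogen. One bridge is the lone oxygen atom. A second is the unsubstituted alkene C8-C4, with one hydrogen on each carbon, C8 bonded to C1 and C4 bonded to C9. The third is C3-C6, drawn as a double bond, with C6 bonded to C1 and C3 bonded to C9. Neither C3 nor C6 bears a hydrogen. The two bonds that break are C1-C6 and C9-C3, the links from the substituted alkene to the two bridgeheads. C3-C6 rises to a triple bond, and this new triple bond joins the ester-bearing C3 to the aryl-bearing C6 in the alkyne product. C1-C8 rises to a double bond, C4-C9 rises to a double bond, and C8-C4 drops to a single bond. The second product is furan, a five-membered ring of four carbons and one oxygen. Each of its carbons, C1, C8, C4 and C9, bears one hydrogen, and C1 and C9 are the two bonded to the oxygen. The two barriers are taken from the reactant at its lowest located minimum; one level serves throughout, B3LYP-D3(BJ)/def2-SVP in the gas phase, for geometries and harmonic frequencies too; in this class one molecule passes through the saddle point. Vibrations keep half a quantum each even at absolute zero: the zero-point energy; its change on the way to the saddle point goes into the barrier. This step's barrier: 35.6 kcal/mol in electronic energy, 33.1 kcal/mol with zero-point energy; the correction is -2.5 kcal/mol. Over 222 counted steps of the class: a median correction of -2.9 kcal/mol, -3.4 kcal/mol to -2.3 kcal/mol for four in five; this step's correction lies inside that range. To estimate a further step of this class, take 2.9 kcal/mol off its electronic barrier and expect to be within 0.6 kcal/mol, as for at least four in five counted steps. Applied here the rule yields 32.7 kcal/mol, the calculation 33.1 kcal/mol; that leaves 0.4 kcal/mol, which is inside the margin.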